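`FC(F)(F)[C:8]#[N+:7][O-:6].C[C:4](c1ccc(OC(F)(F)F)cc1)=[S:2]`

How does this nitrile oxide add to the thiocarbonyl group, and how high is the barrier on the way?

Begin with the ring of five atoms in which the bonds change: C8, N7, O6, C4 and S2, taken in that order around the ring. Here is the reaction as drawn, with those atoms labelled: `FC(F)(F)[C:8]#[N+:7][O-:6].C[C:4](c1ccc(OC(F)(F)F)cc1)=[S:2]>>C[C@:4]1(c2ccc(OC(F)(F)F)cc2)[O:6][N:7]=[C:8](C(F)(F)F)[S:2]1`. As drawn, from left to right, this step is a 1,3-dipolar cycloaddition of a nitrile oxide to a thiocarbonyl group.

Now read each partner slowly, one atom at a time. In the nitrile oxide, C8 carries the trifluoromethyl group and is drawn with a triple bond to N7. N7 carries the formal positive charge, and O6, bonded to N7, carries the formal negative one. In the other partner, C4 carries a methyl group and a benzene ring with a trifluoromethoxy group para to C4, and it is joined to S2 by a double bond.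

Then look at the right-hand side. S2 is bonded to C8 and O6 is bonded to C4, so a five-membered ring closes. Two new bonds appear: C8-S2 forms and O6-C4 forms. S2-C4 drops to a single bond. C8-N7 is drawn as a double bond on that side, and O6-N7 is drawn single on both sides. C4 now has four different neighbours: the methyl group, the benzene ring, O6 and S2.

That is all the drawing can tell us, and the rest needs numbers on a common footing. For those numbers, the setting, unless another is named: electronic energy, B3LYP-D3(BJ)/def2-SVP, the gas phase, with a barrier measured from the complex of the two partners. Bond orders are Wiberg bond orders in the IAO basis.

Let us take the open points one by one. Do C8-S2 and O6-C4 change together or one after the other? Along the path C8-S2 changes before O6-C4. Where does the transition state lie? The transition state lies at 24% of the stretch of the path in which the bonds change. How far have the bond changes come there? Judged by how far the bond changes have come at the transition state, 21% on average (under 40% early, over 60% late), the transition state is early; the per cent of the stretch says where it lies on the way, which is another measure. Which of the two new bonds has come further at that point? At the transition state, O6-C4 is less advanced than C8-S2.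

How high is this transition state? The climb comes out as a barrier that comes to 7.6 kcal/mol above the complex of the two partners, in electronic energy at B3LYP-D3(BJ)/def2-SVP in the gas phase. Beside it stands a barrier that comes to 10.9 kcal/mol above the complex of the two partners, in electronic energy at ωB97M-V/def2-TZVP//B3LYP-D3(BJ)/def2-SVP in the gas phase.

Keep your eye on C8-S2 and O6-C4 in the atoms themselves: the point at 25% of the stretch of the path in which the bonds change has an electronic energy at B3LYP-D3(BJ)/def2-SVP in the gas phase of 7.6 kcal/mol above the complex of the two partners, with 2.32 Å for C8-S2 (bond order 0.34), 2.76 Å for O6-C4 (0.12). Now stay with the same two labels, C8-S2 and O6-C4, and move on along the path: the point at 99% of that stretch has an energy of -25.2 kcal/mol, with 1.78 Å for C8-S2 (bond order 1.03), 1.50 Å for O6-C4 (0.86). At 99% of that stretch the path is not yet at its end: the energy there lies 6.1 kcal/mol above the minimum at the product end of the path. The calculation gives a -31.3 kcal/mol reaction energy between the minima at the two ends of the path, in electronic energy at B3LYP-D3(BJ)/def2-SVP in the gas phase. B3LYP-D3(BJ)/def2-SVP puts this step's reaction energy too high: on the same geometries ωB97M-V/def2-TZVP gives -43.4 kcal/mol.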